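What can be read off the drawings alone? Formaldehyde, `[O:6]=[CH2:3]`, has only its carbonyl group: C3 bears two hydrogens and is doubly bonded to O6. The partner, `C=[C:7](N)[NH:2]C(=O)O`, has C7 at its centre, and C7 carries three things: a terminal methylene group through a double bond, a free amino group, and N2. N2 bears one hydrogen and the carbamic acid group. In the product, `C=[C:7](N)[O:6][CH2:3][NH:2]C(=O)O`, C3 and O6 stand between N2 and C7. The bond C3-N2 forms, the bond C7-O6 forms, and the bond N2-C7 breaks. The carbonyl bond C3-O6 drops to a single bond. The four reacting atoms make a ring of four atoms at the transition state.

What would one expect from that alone? The forecaster reasoned that a strictly even change of all four centres would be unfavourable, so the path should be uneven. It reasoned that N2 would reach for C3 as a nucleophile, and that O6 would swing toward C7 only afterwards. The forecaster pictured the cleavage at C7 as going along with this second motion, so that the path would show an addition part and then a substitution part. The height of the climb was expected to be raised by the four-membered arrangement and by the firmness of the bond to be broken, and it was expected to be tempered by the push of the amino group and by the new bond to oxygen. The forecaster thought that the cleavage would have to go a long way before O6 could bond, so the saddle point should lie toward the product side.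

Before any number can be weighed, its meaning has to be fixed. On the energies, barriers are counted from the complex of the two partners; unless something else is named they are given in electronic energy, in the gas phase, at B3LYP-D3(BJ)/def2-SVP. On the bonds, the bond orders are of Wiberg's kind, in the IAO basis.

Where do N2 and C3 stand on the way up, and has O6 found C7 there? The calculation gives a point to look at: at 25% of the stretch of the path in which the bonds change the electronic energy at B3LYP-D3(BJ)/def2-SVP in the gas phase is 35.5 kcal/mol above the complex of the two partners, with C3-N2 at 1.93 Å (bond order 0.32), C7-O6 at 2.48 Å (0.01), N2-C7 at 1.54 Å (0.87).

Where is the top? By the calculation, the transition state comes at 58% of the stretch of the path in which the bonds change. On its character: the blind forecast that the transition state would be late does not hold: judged by how far the bond changes have come, the transition state is central.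

How high is it? The calculation gives a barrier of 59.5 kcal/mol in electronic energy above the complex of the two partners at B3LYP-D3(BJ)/def2-SVP in the gas phase. A second functional on the same geometry gives a barrier of 61.1 kcal/mol in electronic energy above the complex of the two partners at ωB97M-V/def2-TZVP//B3LYP-D3(BJ)/def2-SVP in the gas phase. On the height: the blind forecast of 30.0 kcal/mol for the barrier in electronic energy above the complex of the two partners at B3LYP-D3(BJ)/def2-SVP in the gas phase came out 29.5 kcal/mol too low.

What remains to be checked is the sequence of the two new bonds. The calculation finds that C3-N2 reaches half of its change at 36% of the stretch of the path in which the bonds change, and that C7-O6 reaches half of its change at 75% of that stretch. On the sequence: the blind forecast that C3-N2 would change before C7-O6 along the path holds: along the path C3-N2 changes before C7-O6. For the breaking bond, along the path C7-O6 lags behind N2-C7.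

Does that sequence divide the path into parts? On the shape: the blind forecast that the path would run in two stages does not hold: the path has a single stage.

What is left to do near the product end, in particular between O6 and C7? There, at 97% of the stretch of the path in which the bonds change the electronic energy at B3LYP-D3(BJ)/def2-SVP in the gas phase is 17.1 kcal/mol above the complex of the two partners, with C3-N2 at 1.44 Å (bond order 0.99), C7-O6 at 1.57 Å (0.87), N2-C7 at 2.39 Å (0.02).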